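The hydrogen member: `[CH:1]#[N+:8][O-:7].FC(F)(F)Oc1ccc([C:3]#[N:5])cc1>>FC(F)(F)Oc1ccc(-[c:3]2[o:7][n:8][cH:1][n:5]2)cc1`. The bromo member: `Br[C:1]#[N+:8][O-:7].FC(F)(F)Oc1ccc([C:3]#[N:5])cc1>>FC(F)(F)Oc1ccc(-[c:3]2[o:7][n:8][c:1](Br)[n:5]2)cc1`. One class holds both reactions shown: taken from left to right as drawn, either one is a 1,3-dipolar cycloaddition of a nitrile oxide to a cyano group.

A single change separates the two structures: the hydrogen atom on C1 of the hydrogen member is a bromine atom in the bromo member. The left-hand side of each reaction holds two molecules. One is the nitrile oxide, the chain of C1, N8 and O7, with a triple bond between C1 and N8, a formal positive charge on N8 and a formal negative charge on O7. The other is a benzene ring that carries the cyano group, C3 triply bonded to N5, and, para to it, a trifluoromethoxy group. The right-hand side holds one molecule, free of formal charges: the benzene ring carries at C3 a five-membered ring, closed through C3, O7, N8, C1 and N5 in that order. Two bonds are new on the right-hand side: C1-N5 forms between the carbon of the nitrile oxide and the nitrogen of the cyano group, and O7-C3 forms between the oxygen of the nitrile oxide and the carbon of the cyano group. The triple bonds C1-N8 and N5-C3 are gone, and each of these atom pairs is joined by a ring bond on the right-hand side. The changed group sits directly on C1, an atom whose bonds change: on the left-hand side at the carbon end of the nitrile oxide, on the right-hand side on the ring carbon between N8 and N5.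

Lower means further towards the negative; at 1.0 kcal/mol or less apart, two reaction energies are too close to call; what is compared throughout is the electronic reaction energy at B3LYP-D3(BJ)/def2-SVP; one definition serves both members: right-hand side less left-hand side, taken between the separate, relaxed molecules of the two sides; reactants and products keep their gas-phase structures, and the solvent model is applied to these in a single-point calculation. The hydrogen member's reaction energy in the gas phase amounts to -57.7 kcal/mol, the bromo member's to -62.6 kcal/mol; the two differ by 4.9 kcal/mol, with the bromo member the lower. The hydrogen member has a reaction energy of -53.3 kcal/mol in a conductor-like polarizable continuum model of acetonitrile, the bromo member one of -58.6 kcal/mol, so that the bromo member lies 5.3 kcal/mol lower. On paper, the bromo member's reaction forwards and the hydrogen member's backwards add up to an exchange, whose energy is the bromo member's reaction energy less the hydrogen member's. The shifts from the gas phase to the conductor-like model of acetonitrile are +4.4 kcal/mol (the hydrogen member) and +4.0 kcal/mol (the bromo member); with its sign, the difference is -4.9 kcal/mol before and -5.3 kcal/mol after the change, 0.4 kcal/mol apart. For this class the count runs over 60 pairs, which draw on 45 reactions: the median sizes are 3.8 kcal/mol for the shift of a reaction energy and 0.8 kcal/mol for the change of a difference; in eight pairs out of ten the change stays at 1.1 kcal/mol or less; a lower member can be named in the gas phase in 39 pairs: in the conductor-like model of acetonitrile the same member is lower in 35, the other in none, and the call is too close in 4; this pair is one of the pairs counted for the class. Looking ahead to the next pair of this class, no correction is applied: the difference in the gas phase is taken over in the conductor-like model of acetonitrile, and eight times out of ten that misses by 1.1 kcal/mol or less; the lower member stays the lower in 35 of 39 pairs that can be ranked; for a single reaction energy the median shift is 3.8 kcal/mol: at least twice a difference's 0.8 kcal/mol; the 1.1 kcal/mol reflects how the differences scatter, not how accurate the continuum model is. For this pair the rule is off by 0.4 kcal/mol, a miss within the 1.1 kcal/mol that covers eight pairs in ten; and the bromo member keeps the lower reaction energy from the gas phase to the conductor-like model of acetonitrile.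

How often such an estimate holds was counted on some computed cases of the class; for further cases it may hold less often.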